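`Fc1cc(F)cc(/[CH:2]=[CH:7]/[CH2:8][O:9][C:6](C(Cl)(Cl)Cl)=[NH:3])c1`

Let us start with what sits on the reacting atoms. C2 carries the difluorophenyl ring and is doubly bonded to C7. C8 is a methylene joined to O9. C6 carries the trichloromethyl group, and both O9 and N3 sit on it. The step as drawn on the board is `Fc1cc(F)cc(/[CH:2]=[CH:7]/[CH2:8][O:9][C:6](C(Cl)(Cl)Cl)=[NH:3])c1>>Fc1cc(F)cc([C@@H:2]([NH:3][C:6](C(Cl)(Cl)Cl)=[O:9])[CH:7]=[CH2:8])c1`.

As drawn, from left to right, this step is a [3,3]-sigmatropic rearrangement of an allylic imidate to an amide (the Overman type).

Reading the drawn structures, N3-C2 forms and O9-C8 breaks. C6-O9 rises to a double bond and C8-C7 rises to a double bond, while N3-C6 drops to a single bond and C7-C2 drops to a single bond. At the transition state the reacting atoms form a ring of six atoms, a chair.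

How high should the barrier be? The forecaster reasoned that the aryl ring on C2 would support partial positive character at that carbon in the transition state. It expected that benzylic character to lower the barrier somewhat. And where should the energy of the product lie? The forecaster argued that the amide carbonyl would be a much stronger bond than the imidate carbon-nitrogen double bond. It expected this change to take the reaction clearly downhill. It expected the lost conjugation between the aryl ring and the alkene to offset part of that.

We fix the convention first: unless something else is named, an energy here is an electronic energy at ωB97M-V/def2-TZVP on geometries from B3LYP-D3(BJ)/def2-SVP in the gas phase, and a barrier is counted from the reactant at its lowest located minimum. For the saddle point the calculation gives a 36.1 kcal/mol barrier in electronic energy above the reactant at its lowest located minimum at ωB97M-V/def2-TZVP//B3LYP-D3(BJ)/def2-SVP in the gas phase. The blind forecast of 29.0 kcal/mol for the barrier in electronic energy above the reactant at its lowest located minimum at ωB97M-V/def2-TZVP//B3LYP-D3(BJ)/def2-SVP in the gas phase was 7.1 kcal/mol too low.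

Now we walk through the kinds of energy. Next on the board comes a 34.6 kcal/mol barrier in electronic energy with zero-point energy above the reactant at its lowest located minimum at ωB97M-V/def2-TZVP//B3LYP-D3(BJ)/def2-SVP in the gas phase. Then we write a 34.2 kcal/mol barrier in enthalpy above the reactant at its lowest located minimum at ωB97M-V/def2-TZVP//B3LYP-D3(BJ)/def2-SVP in the gas phase.

The free energy of activation is the free energy of the transition state minus that of the reactant, each taken at a stated standard state. We then reach a 36.7 kcal/mol barrier in free energy (harmonic, 1 atm) above the reactant at its lowest located minimum at ωB97M-V/def2-TZVP//B3LYP-D3(BJ)/def2-SVP in the gas phase. Going from electronic energy to free energy (harmonic, 1 atm) at B3LYP-D3(BJ)/def2-SVP in the gas phase moves the barrier, counted from the reactant at its lowest located minimum, by 0.6 kcal/mol, which counts as about the same. Then come the low modes, with a 35.8 kcal/mol barrier in free energy (low modes after Grimme, 1 atm) above the reactant at its lowest located minimum at ωB97M-V/def2-TZVP//B3LYP-D3(BJ)/def2-SVP in the gas phase. The standard state is the remaining change on the board, and it brings a 36.7 kcal/mol barrier in free energy (harmonic, 1 M) above the reactant at its lowest located minimum at ωB97M-V/def2-TZVP//B3LYP-D3(BJ)/def2-SVP in the gas phase. Its low-mode partner is a 35.8 kcal/mol barrier in free energy (low modes after Grimme, 1 M) above the reactant at its lowest located minimum at ωB97M-V/def2-TZVP//B3LYP-D3(BJ)/def2-SVP in the gas phase.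

From where do we count? The reactant end of the path is a starting point of its own, and from there we have a 35.7 kcal/mol barrier in electronic energy above the minimum at the reactant end of the path at ωB97M-V/def2-TZVP//B3LYP-D3(BJ)/def2-SVP in the gas phase.

Where does the step lead? The path ends at a -13.0 kcal/mol reaction energy in electronic energy between the minima at the two ends of the path at ωB97M-V/def2-TZVP//B3LYP-D3(BJ)/def2-SVP in the gas phase. We also have a -13.9 kcal/mol reaction energy in electronic energy between the minima at the two ends of the path at B3LYP-D3(BJ)/def2-SVP in the gas phase. We write as well a -14.2 kcal/mol reaction energy in electronic energy between the separate, relaxed molecules of the two sides at ωB97M-V/def2-TZVP//B3LYP-D3(BJ)/def2-SVP in the gas phase. The blind forecast of -14.0 kcal/mol for the reaction energy in electronic energy between the separate, relaxed molecules of the two sides at ωB97M-V/def2-TZVP//B3LYP-D3(BJ)/def2-SVP in the gas phase was 0.2 kcal/mol too high, which counts as a hit.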